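The bonds that have to be made and broken are fixed by the reaction as drawn, `c1ccc([C:6]#[N+:2][N-:9][CH:4]=[O:3])cc1>>c1ccc(-[c:6]2[o:3][cH:4][n:9][n:2]2)cc1`. As drawn, from left to right, this step is a ring closure of an N-acyl nitrile imine to a 1,3,4-oxadiazole.

One bond is new: C6-O3 forms, between the carbon that bears the phenyl group and the oxygen of the formyl group. No bond marked in the drawing is lost outright; the other changes are changes of bond order along the same chain of atoms. The reactant, `[O:3]=[CH:4][N-:9][N+:2]#[C:6]c1ccccc1`, is an open chain, and read from its phenyl end the reacting atoms run C6, N2, N9, C4, O3. C6 is joined to N2 by a triple bond. N2 carries a formal positive charge and N9 a formal negative charge, and the two nitrogens are bonded to each other. N9 bears the formyl group, made up of C4, its one hydrogen, and O3, which is doubly bonded to C4.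

The product, `c1ccc(-[c:6]2[n:2][n:9][cH:4][o:3]2)cc1`, carries a five-membered ring of two carbons, two nitrogens and one oxygen, and it has no formal charges. Written with localised bonds, the ring shows three changes beside the new bond. C4-O3 drops to a single bond. N9-C4 rises to a double bond. C6-N2, a triple bond in the reactant, stands as a double bond in the product.

The groups at the reacting atoms stay as they are from one side of the arrow to the other. The phenyl group, which has no further substituent, remains on C6, and the hydrogen remains on C4. N2, N9 and O3 bear no substituent of their own, in the reactant or in the product. The two ends of the chain, C6 and O3, are thus the atoms that meet, and the ring closes between a carbon with an aryl group and a formyl oxygen.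

How far has C6-O3 come at the saddle point of this step, and where does that place the step among others of its class?

Counted from the minimum at the reactant end of the path, the energies are electronic, at B3LYP-D3(BJ)/def2-SVP in the gas phase; how far a bond has come is measured by the share made of its change in Wiberg bond order from end to end of the path. 6.6 kcal/mol is the barrier, -31.6 kcal/mol the reaction energy. At the saddle point C6-O3 measures 2.32 Å (bond order 0.21). 16%: so far the forming bond has come at the saddle point; over 97 steps of the class, computed alike, the median is 16%, and the middle eight tenths run from 15% to 17%: this step lies at that median. These steps split at their median reaction energy, -31.8 kcal/mol: the more downhill half has its saddle points at a median of 16%, the other half at 16%: within a point of each other: in this class the two halves do not part; this step is of the less downhill half. The 154 classes computed alike, cut in three by their median reaction energies: in the most downhill third (-108.0 kcal/mol to -35.0 kcal/mol) the classes' saddle points lie at a median of 26%, in the middle third at 39%, in the third at the uphill end (-10.0 kcal/mol to +38.3 kcal/mol) at 51%; this step's class, at -31.8 kcal/mol, is of the middle third; for related steps textbooks know this direction, the more downhill the earlier the saddle point, as the Hammond postulate. Eight of ten or more of the steps of this step's class keep within one point of its median; allow for as much on a next step of the class. This step's reaction energy is better taken from ωB97M-V/def2-TZVP, which on the same geometries gives -40.7 kcal/mol. At ωB97M-V/def2-TZVP the median reaction energy for this step's class would be about -41 kcal/mol in place of -31.8 kcal/mol.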